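`C/[N+:8]([CH2-:6])=[CH:3]/C#N.CN(C)[CH:1]=[CH2:9]`

Read off the drawing: a cyano group sits on C3, a methyl group on N8 next to it, a dimethylamino group on C1, and C6 and C9 carry hydrogens alone. The reaction as drawn: `C/[N+:8]([CH2-:6])=[CH:3]/C#N.CN(C)[CH:1]=[CH2:9]>>CN(C)[C@@H:1]1[CH2:6][N:8](C)[C@H:3](C#N)[CH2:9]1`. As drawn, from left to right, this step is a 1,3-dipolar cycloaddition of an azomethine ylide to an alkene.

Take the ylide, `C/[N+:8]([CH2-:6])=[CH:3]/C#N`. N8 has the formal positive charge and three attachments: the methyl group, a single bond to C6 and a double bond to C3. C6 is a methylene carbon with the formal negative charge. C3 holds one hydrogen and the cyano group. The three-atom unit is C6, N8, C3, and its two ends are both carbons: one has hydrogens alone, the other has the cyano group on it.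

Now the alkene, `CN(C)[CH:1]=[CH2:9]`. C1 and C9 share the double bond. C1 holds one hydrogen and the dimethylamino nitrogen; C9 is a plain methylene end. This two-atom unit also has one substituted end and one unsubstituted end.

Two bonds form. C3-C9 forms, joining the cyano-bearing carbon to the methylene end of the alkene. C6-C1 forms, joining the methylene carbon of the ylide to the amino-bearing carbon. Each substituted end therefore bonds to an unsubstituted end. C9-C1 drops to a single bond.

The product, `CN(C)[C@@H:1]1[CH2:6][N:8](C)[C@H:3](C#N)[CH2:9]1`, is a saturated five-membered ring with one nitrogen in it. C1 now bears the dimethylamino group and one hydrogen, C3 the cyano group and one hydrogen, and N8 is a neutral ring nitrogen with its methyl group and three single bonds.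

Electronic energies in the gas phase, barriers from the separated molecules; both levels on geometries from B3LYP-D3(BJ)/def2-SVP. Between B3LYP-D3(BJ)/def2-SVP and B3LYP-D3(BJ)/def2-TZVP this step's barrier moves by +4.0 kcal/mol: from 4.5 kcal/mol to 8.5 kcal/mol. Eight of ten of the 61 steps of its class computed alike show a move between +2.9 kcal/mol and +4.0 kcal/mol, with a median of +3.4 kcal/mol: this step lies at the upper edge of that span. A next step of this class computed alike: its barrier at B3LYP-D3(BJ)/def2-SVP plus the class's median, give or take 0.6 kcal/mol, is what to expect at B3LYP-D3(BJ)/def2-TZVP: it held in eight of ten or more of these steps. For this step too the sum came within the allowance: 7.9 kcal/mol, 0.6 kcal/mol from its barrier at B3LYP-D3(BJ)/def2-TZVP; taken as it is, the barrier at B3LYP-D3(BJ)/def2-SVP misses that at B3LYP-D3(BJ)/def2-TZVP by 4.0 kcal/mol; this step is one of the 61 steps counted.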